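Read the labels on this reaction for the bonds that have to be made and the bonds that have to be broken: `Fc1ccccc1[NH2+:3][BH3-:4].C/[CH:5]=[N:8]/C>>Fc1ccccc1[NH:3][BH2:4].C[CH2:5][NH:8]C`. The step drawn here, read from left to right, is a transfer of two hydrogens from an amine borane to an imine.

H3-N8 and H4-C5 have to be made. H3-N3 and B4-H4 have to be broken. C5-N8 drops to a single bond.

The amine borane is `[BH3-:4][NH2+:3]c1ccccc1F`. Its nitrogen, N3, is bonded to the boron B4, to a carbon of a six-membered benzene ring and to two hydrogens, one of which is the named H3. N3 carries a formal positive charge. B4 carries a formal negative charge and bears three hydrogens, one of which is the named H4. The ring has a fluorine on the carbon next to the one bonded to N3, and none of the bonds on the list of changes touches that fluorine.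

The imine is `C/[CH:5]=[N:8]/C`. Its carbon, C5, bears a methyl group and one hydrogen. Its nitrogen, N8, bears a methyl group and no hydrogen. The two atoms are joined by a double bond.

The two hydrogens come from neighbouring atoms of the amine borane and go to neighbouring atoms of the imine: H3 passes from nitrogen to nitrogen, and H4 passes from boron to carbon.

New on the imine side is the secondary amine `C[CH2:5][NH:8]C`, in which N8 bears the former H3 and C5 is a methylene carbon bearing the former H4. New on the other side is `[BH2:4][NH:3]c1ccccc1F`, in which N3 bears one hydrogen, B4 bears two, and neither atom has a formal charge.

Barriers from the complex of the two partners, in electronic energy, in the gas phase, on geometries optimised at B3LYP-D3(BJ)/def2-SVP. The two molecules first bind to a complex that lies 16.5 kcal/mol below them at B3LYP-D3(BJ)/def2-SVP; from the separated molecules the saddle point stands at 0.7 kcal/mol: the barriers here count from the complex, where the climb starts. The depth of the complex is no sharp number here: in a double-zeta basis close partners borrow each other's basis functions, and that lowers both the complex and the transition state by a few kcal/mol against the separated molecules. This step's barrier is 17.2 kcal/mol at B3LYP-D3(BJ)/def2-SVP and 17.1 kcal/mol at B3LYP-D3(BJ)/def2-TZVP: it moves by -0.1 kcal/mol. Over 55 steps of the class, computed alike, that change has a median of +1.9 kcal/mol; its middle eight tenths run from +1.0 kcal/mol to +2.6 kcal/mol: this step lies under the lower end of that span. Add the class's median to a barrier at B3LYP-D3(BJ)/def2-SVP: in eight of ten or more of these steps the sum lay within 0.9 kcal/mol of the barrier at B3LYP-D3(BJ)/def2-TZVP; on a next step of the class allow for as much. For this step the sum did not come within the allowance: 19.1 kcal/mol, 2.0 kcal/mol from its barrier at B3LYP-D3(BJ)/def2-TZVP; with nothing added the two barriers lie 0.1 kcal/mol apart; this step is one of the 55 steps counted.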